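Which groups sit on or next to the reacting atoms of `CC(C)/[CH:9]=[S+:5]/[O-:4].CC(=O)[C:7](C)=[CH2:8]>>CC(=O)[C@@:7]1(C)[O:4][S:5][C@@H:9](C(C)C)[CH2:8]1`? In the left-hand molecule, C9 bears one hydrogen and an isopropyl group, and a double bond joins it to S5. S5 carries a formal positive charge, and O4, bonded to S5 alone, carries a formal negative charge. In the other molecule, C7 bears a methyl group and an acetyl group, and a double bond joins it to C8, a methylene end. As drawn, from left to right, this step is a 1,3-dipolar cycloaddition of a sulfine (a thiocarbonyl oxide) to an alkene.

Which bonds change between the labelled atoms? Two bonds form, each joining an atom of the sulfine to an atom of the alkene. C9-C8 forms between the sulfine carbon and the methylene end. O4-C7 forms between the sulfine oxygen and the carbon that bears the methyl and acetyl groups. C9-S5 drops to a single bond. C8-C7 drops to a single bond. The acetyl and isopropyl groups keep their bonds as drawn.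

What shape does the transition state have? Its reacting atoms form a ring of five atoms, and the shape is endo, with the acetyl carbonyl group s-cis to the reacting C8-C7 double bond.

What is new in the product `CC(=O)[C@@:7]1(C)[O:4][S:5][C@@H:9](C(C)C)[CH2:8]1`? It holds a new ring of five members: C7, O4, S5, C9 and C8. C7 now bears O4, C8, the methyl group and the acetyl group. C9 now bears S5, C8, one hydrogen and the isopropyl group. S5 and O4 carry no formal charge.

The geometries come from B3LYP-D3(BJ)/def2-SVP; the barriers, electronic energies in the gas phase, count from the complex of the two partners. A complex of the two molecules lies 9.5 kcal/mol below them at B3LYP-D3(BJ)/def2-SVP, and the saddle point 1.3 kcal/mol below them: counted from the separated molecules the barrier would be negative, so the barriers here count from the complex. The depth of the complex is no sharp number here: in a double-zeta basis close partners borrow each other's basis functions, and that lowers both the complex and the transition state by a few kcal/mol against the separated molecules.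

+7.6 kcal/mol: by so much this step's barrier moves from B3LYP-D3(BJ)/def2-SVP, 8.2 kcal/mol, to ωB97M-V/def2-TZVP, 15.8 kcal/mol. Among the 450 steps of its class computed alike the median move is +8.0 kcal/mol; between +7.0 kcal/mol and +8.9 kcal/mol lie eight of ten: this step lies inside that span. A next step of this class computed alike: its barrier at B3LYP-D3(BJ)/def2-SVP plus the class's median, give or take 1.0 kcal/mol, is what to expect at ωB97M-V/def2-TZVP: it held in eight of ten or more of these steps. For this step the sum is 16.2 kcal/mol and the barrier at ωB97M-V/def2-TZVP 15.8 kcal/mol: 0.4 kcal/mol apart, within the allowance; without the median added the miss is 7.6 kcal/mol; this step is itself among the 450 steps counted.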